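Question: how does the ring closure between `C=C(F)C=O` and `C1=COCCC1` run along its path, where does its transition state lie, and how high is the barrier?

Start from the structures as drawn. In `F[C:5](=[CH2:4])[CH:9]=[O:3]` a chain of four reacting atoms runs from the methylene carbon C4 through C5 and C9 to the oxygen O3. C5 bears the fluorine, and C9 is the aldehyde carbon. In `C1CO[CH:7]=[CH:1]C1` the reacting atoms are C7 and C1, joined by a double bond inside a six-membered ring. C7 is bonded to the ring oxygen, and C1 is bonded to a ring methylene group. The product `F[C:5]1=[CH:9][O:3][C@H:1]2CCCO[C@H:7]2[CH2:4]1` has two rings that share C1 and C7. Two bonds form: C4-C7 is a new bond between carbons, and O3-C1 is a new bond between oxygen and carbon. C5-C9 rises to a double bond. C4-C5 drops to a single bond, C9-O3 drops to a single bond, and C7-C1 drops to a single bond. The reacting atoms form a ring of six atoms at the transition state, and the arrangement is endo.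

What would one expect without any number? The forecaster reasoned that the acrolein is the electron-poor partner and the enol ether the electron-rich one. It reasoned that this way of pairing the ends sets the nucleophilic carbon C1 against the least electrophilic end of the four-atom chain, so that the barrier should be raised. The forecaster thought that the two carbons C4 and C7 could build overlap at long distance, whereas the bond to oxygen would develop only once the ring is almost closed. The forecaster argued that the same mismatch should weaken any pull toward separated charges, so it expected one continuous passage without a hidden intermediate. The transition state was expected to lie midway between the two ends, since the forecaster judged the energy release to be moderate.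

Now the calculation. On the conventions, what follows is electronic energy at B3LYP-D3(BJ)/def2-SVP in the gas phase wherever nothing else is named, with each barrier counted from the complex of the two partners, and the bond orders are of Wiberg's kind, in the IAO basis. Look at the two contacts near the reactant end: 4% into the stretch of the path in which the bonds change, the electronic energy at B3LYP-D3(BJ)/def2-SVP in the gas phase stands at 13.6 kcal/mol above the complex of the two partners; C4-C7 is 2.46 Å long (bond order 0.08), O3-C1 is 2.53 Å long (0.05). The next thing to watch is the same pair of contacts beyond the top of the profile: 77% into that stretch the energy stands at 13.9 kcal/mol; C4-C7 is 1.60 Å long (bond order 0.91), O3-C1 is 1.90 Å long (0.67).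

The sequence comes next. The blind forecast that C4-C7 would change before O3-C1 along the path holds: along the path O3-C1 lags behind C4-C7. The forecast that the path would run in one stage holds: along the path the bonds change in one stage. As for the location of the saddle point, the forecast that the transition state would be central holds: judged by how far the bond changes have come, the transition state is central.

The top of this profile corresponds to a 28.8 kcal/mol barrier in electronic energy above the complex of the two partners at B3LYP-D3(BJ)/def2-SVP in the gas phase. On the same geometries, the second method yields a 34.7 kcal/mol barrier in electronic energy above the complex of the two partners at ωB97M-V/def2-TZVP//B3LYP-D3(BJ)/def2-SVP in the gas phase. On the height, the blind forecast of 22.0 kcal/mol for the barrier in electronic energy above the complex of the two partners at B3LYP-D3(BJ)/def2-SVP in the gas phase came out 6.8 kcal/mol too low.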